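The azomethine ylide `[CH2:2]=[NH+:6][CH2-:4]` carries only hydrogens on its two carbons: C2 is a methylene end joined to N6 by a double bond, and C4 is a methylene end with the formal negative charge, next to N6 with the formal positive charge and one hydrogen. The alkene `CCO[C:7](C)=[CH2:5]` has a bare methylene end at C5, while C7 bears a methyl group and an ethoxy group. The step as drawn is `[CH2:2]=[NH+:6][CH2-:4].CCO[C:7](C)=[CH2:5]>>CCO[C@:7]1(C)[CH2:4][NH:6][CH2:2][CH2:5]1`. As drawn, from left to right, this step is a 1,3-dipolar cycloaddition of an azomethine ylide to an alkene. The product `CCO[C@:7]1(C)[CH2:4][NH:6][CH2:2][CH2:5]1` is a neutral, saturated ring of five atoms: C7, C4, N6, C2 and C5. Two bonds are new, C2-C5 and C4-C7. C2-N6 drops to a single bond, and C5-C7 drops to a single bond. The formal charges on N6 and C4 are gone. C7 is a stereocentre in the product, with the ethoxy group, the methyl group, C4 and C5 as its four substituents, and the drawing fixes one configuration. All energies are electronic energies in the gas phase; by reaction energy is meant the difference between the separate, relaxed molecules of the two sides; the geometries come from B3LYP-D3(BJ)/def2-SVP and stay the same at both levels. From B3LYP/def2-SVP to B3LYP-D3(BJ)/def2-SVP this step's reaction energy goes from -53.2 kcal/mol to -60.2 kcal/mol: a shift of -7.0 kcal/mol. Within the class, over 449 counted steps, the same change of level shifts the reaction energy by -8.0 kcal/mol in the median, by -9.3 kcal/mol to -6.5 kcal/mol in eight of ten; this step, one of those counted, lies inside that span. Given a further step of the class, take 8.0 kcal/mol off the value at B3LYP/def2-SVP, and the result estimates its reaction energy at B3LYP-D3(BJ)/def2-SVP, with a margin of 1.5 kcal/mol, as far as that span reaches from the median; it is the shift's spread that the margin measures: how near either level comes to the true value is another matter. Applied to this step, the rule turns -53.2 kcal/mol into -61.2 kcal/mol (less 8.0 kcal/mol), where B3LYP-D3(BJ)/def2-SVP gives -60.2 kcal/mol; 1.0 kcal/mol apart, inside the margin.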